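`C[C:4]1=[C:1](c2ccc(C#N)cc2)[CH2:3][S:6](=O)(=O)[CH2:2]1>>C[C:4]([C:1](c1ccc(C#N)cc1)=[CH2:3])=[CH2:2].O=[S:6]=O`

`C[C:4]1=[C:1](F)[CH2:3][S:6](=O)(=O)[CH2:2]1>>C[C:4]([C:1](F)=[CH2:3])=[CH2:2].O=[S:6]=O`

The two reactions drawn here belong to one class: read from left to right, each is a cheletropic loss of sulfur dioxide from a 3-sulfolene to a diene.

Both reactions start from the same ring skeleton: a five-membered ring of C1, C3, S6, C2 and C4, with a double bond between C4 and C1 and with C3 and C2 as methylene carbons. S6 bears two oxygen atoms, and C4 bears a methyl group. The bonds that change are common to the two reactions. C3-S6 and C2-S6 break, which releases S6 with its two oxygen atoms. C3-C1 rises to a double bond, C4-C2 rises to a double bond, and C1-C4 drops to a single bond. The drawing shows no new bond between atoms that are unbonded in the reactant.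

The one group that differs stands on C1. In the 4-cyanophenyl member, C1 bears a benzene ring with a cyano group para to the point of attachment. In the fluoro member, C1 bears a fluorine atom. C1 is itself a reacting atom. Its bonds to C3 and C4 both change order. It has no bond to S6 and stands next to C3, whose bond to S6 breaks. Each reaction gives sulfur dioxide and an open-chain diene whose carbon chain runs C3, C1, C4, C2, with methylene ends at C3 and C2. The diene keeps the methyl group on C4 and the varied group on C1.

Gaps of 1.0 kcal/mol or less are left uncalled; the geometries come from the gas phase for both media; either member's barrier starts from the reactant at its lowest located minimum; the barriers are given in electronic energy, all of them at B3LYP-D3(BJ)/def2-SVP.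

The 4-cyanophenyl member comes to a barrier of 20.3 kcal/mol in the gas phase, the fluoro member to one of 20.0 kcal/mol, a gap of 0.3 kcal/mol: too close to call.

In a conductor-like polarizable continuum model of toluene one finds a barrier of 21.9 kcal/mol for the 4-cyanophenyl member and of 20.6 kcal/mol for the fluoro member; the fluoro member's is the lower by 1.3 kcal/mol.

Between the gas phase and the conductor-like model of toluene the two barriers move by +1.6 kcal/mol (the 4-cyanophenyl member) and +0.6 kcal/mol (the fluoro member); with its sign, as the fluoro member's barrier less the 4-cyanophenyl member's, the gap reads -0.3 kcal/mol and then -1.3 kcal/mol: a move of 1.0 kcal/mol.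

Taking the counted pairs of the class together, 397 pairs of 293 reactions, 0.6 kcal/mol is the median size of a barrier's move and 0.4 kcal/mol that of a gap's; eight of ten gaps move by 0.8 kcal/mol or less; of the 225 pairs whose gap is called in the gas phase, the order in the conductor-like model of toluene is the same in 197, the reverse in none and too close to call in 28; this pair is one of those counted.

For a further pair of this class, the gap in the gas phase carries over to the conductor-like model of toluene as it is, within 0.8 kcal/mol in eight cases of ten; the barriers themselves move somewhat further: 0.6 kcal/mol in the median against 0.4 kcal/mol, less than twice as far; these numbers are on the change of medium alone, not on how true the continuum model is.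

This pair's own move of the gap, 1.0 kcal/mol, lies beyond the 0.8 kcal/mol that covers eight cases of ten; in the gas phase the two are too close to call; in the conductor-like model of toluene the fluoro member has the lower barrier.

How often such an estimate holds was counted on some computed cases of the class; for further cases it may hold less often.

With the geometries unchanged, a better level, ωB97M-V/def2-TZVP, gives gas-phase barriers of 34.6 kcal/mol for the 4-cyanophenyl member and 33.9 kcal/mol for the fluoro member.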